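How do this azimine and this alkyne become one ring, and where along the path does the barrier stand?

Let us start with the drawing and go through it slowly. The reaction is `C/[N:2]=[N+:8](\C)[N-:5]C.FC(F)[C:9]#[CH:6]>>C[N:2]1[N:8](C)[N:5](C)[C:9](C(F)F)=[CH:6]1`. Take the azimine on the left, a chain of three nitrogen atoms. N2 stands at one end and carries a methyl group. N8 stands in the middle and carries a methyl group and the formal positive charge. N5 stands at the other end, with a methyl group and the formal negative charge. As drawn, N2 and N8 share a double bond, and N8 and N5 share a single bond. Now the alkyne. Its triple bond runs between C9 and C6. C9 carries the difluoromethyl group, and C6 carries a hydrogen atom.

On the right, N2 is bonded to C6 and N5 is bonded to C9, so the difluoromethyl group on C9 stands next to N5 with its methyl group. The ring as drawn has five atoms: N2, N8, N5, C9 and C6, and it carries no formal charges. Two bonds form, N2-C6 and N5-C9. N2-N8 drops to a single bond, and C6-C9 is drawn as a double bond in the ring.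

The step drawn here, read from left to right, is a 1,3-dipolar cycloaddition of an azimine to an alkyne.

That leaves some open questions. Where on the path does the transition state lie? How high is it? And do N2-C6 and N5-C9 change together or one after the other? We will walk from the reactant end towards the product end and take each question where it comes up.

A word on the terms for what comes next: the level is B3LYP-D3(BJ)/def2-SVP in the gas phase and the energies are given in electronic energy, unless something else is named; a barrier is counted from the complex of the two partners. The bond orders are of Wiberg's kind, in the IAO basis.

Keep your eyes on the two atom pairs that become ring bonds, N2 with C6 and N5 with C9, and note the length and bond order of each. 24% into the stretch of the path in which the bonds change, the electronic energy at B3LYP-D3(BJ)/def2-SVP in the gas phase stands at 8.1 kcal/mol above the complex of the two partners; N2-C6 is 2.26 Å long (bond order 0.19), N5-C9 is 2.46 Å long (0.14).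

Now look for the top of the climb. The transition state comes at 41% of the stretch of the path in which the bonds change, and judged by how far the bond changes have come, the transition state is early. The climb to that saddle point comes out as a barrier of 9.8 kcal/mol in electronic energy above the complex of the two partners at B3LYP-D3(BJ)/def2-SVP in the gas phase. Right beside it stands a barrier of 12.4 kcal/mol in electronic energy above the complex of the two partners at ωB97M-V/def2-TZVP//B3LYP-D3(BJ)/def2-SVP in the gas phase.

Now go on past the saddle point and look once more at the same two atom pairs. 49% into the stretch of the path in which the bonds change, the electronic energy at B3LYP-D3(BJ)/def2-SVP in the gas phase stands at 8.9 kcal/mol above the complex of the two partners; N2-C6 is 1.92 Å long (bond order 0.52), N5-C9 is 2.23 Å long (0.35).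

The point at 49% of that stretch is not the path's end: its energy stands 61.7 kcal/mol above the minimum at the product end of the path. The step as a whole has a reaction energy of -52.8 kcal/mol in electronic energy between the minima at the two ends of the path at B3LYP-D3(BJ)/def2-SVP in the gas phase.

What about the path as a whole: does it run in one stretch, or in stages? The path runs in one stage. And the two new bonds, do they change together or one after the other? N2-C6 is half changed at 51% of the stretch of the path in which the bonds change, and N5-C9 is half changed at 63% of that stretch.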